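Start with what sits on the reacting atoms in `CC(=O)[C:3]#[N+:2][O-:6].COC[C:7](C(F)F)=[O:4]>>COC[C@:7]1(C(F)F)[O:6][N:2]=[C:3](C(C)=O)[O:4]1`: an acetyl group stands on C3, and C7 carries a methoxymethyl group and a difluoromethyl group. As drawn, from left to right, this step is a 1,3-dipolar cycloaddition of a nitrile oxide to a carbonyl group.

In the first molecule, the carbonyl carbon of the acetyl group is bonded straight to C3, and C3 is joined by a triple bond to N2. N2 carries a formal positive charge and is bonded to O6, which carries a formal negative charge. The reacting chain of the first molecule therefore has C3 at one end and O6 at the other. The second molecule is a ketone, and its reacting part is the double bond between C7 and O4. The methoxymethyl group is attached to C7 through its methylene carbon, and the difluoromethyl group through the carbon that bears both fluorines. The carbonyl group of the acetyl substituent and the ether oxygen stand unchanged in the product.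

Two bonds form. C3-O4 joins one end of the chain to the carbonyl oxygen, and O6-C7 joins the other end to the carbonyl carbon. C3-N2 drops from a triple to a double bond, and O4-C7 drops to a single bond. At the saddle point the reacting atoms form a ring of five atoms. The product has a new ring through C7, O6, N2, C3 and O4, and the formal charges are gone. C7 now bears both ring oxygens and its two side groups, and is drawn as a stereocentre. C3 bears the acetyl group, O4 and a double bond to N2.

Barriers from the separated molecules, in electronic energy, in the gas phase, on geometries optimised at B3LYP-D3(BJ)/def2-SVP. At B3LYP-D3(BJ)/def2-SVP this step's barrier is 6.0 kcal/mol, at B3LYP-D3(BJ)/def2-TZVP 10.3 kcal/mol: a move by +4.3 kcal/mol. Eight of ten of the 47 steps of its class computed alike show a move between +1.5 kcal/mol and +3.6 kcal/mol, with a median of +2.7 kcal/mol: this step lies over the upper end of that span. For a next step of this class computed alike: add the class's median to the barrier at B3LYP-D3(BJ)/def2-SVP and allow for 1.2 kcal/mol: in eight of ten or more of these steps the sum lay that near the barrier at B3LYP-D3(BJ)/def2-TZVP. For this step the sum did not come within the allowance: 8.7 kcal/mol, 1.6 kcal/mol from its barrier at B3LYP-D3(BJ)/def2-TZVP; with nothing added the two barriers lie 4.3 kcal/mol apart; this step is one of the 47 steps counted.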